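What is the barrier of the step `CO[c:7]1oc(=O)[cH:2][cH:5][cH:9]1.FC(F)(F)[C:8]#[CH:3]>>CO[C@:7]12OC(=O)[C@H:2]([CH:5]=[CH:9]1)[CH:3]=[C:8]2C(F)(F)F`, and how does the quoted number depend on its starting point and on the level of theory?

Two bonds have to be made, C2-C3 and C7-C8, and none is drawn as broken. In the pyrone `CO[c:7]1[cH:9][cH:5][cH:2]c(=O)o1`, C7 carries the methoxy group and the ring oxygen, while C2 stands next to the carbonyl carbon. In the alkyne `[CH:3]#[C:8]C(F)(F)F`, C3 carries hydrogen and C8 carries the trifluoromethyl group. New bonds therefore join C2 to the hydrogen-bearing alkyne carbon and C7 to the carbon with the trifluoromethyl group. The rest of the pyrone ring is rewritten as well: C2-C5 drops to a single bond, C5-C9 rises to a double bond, and C9-C7 drops to a single bond. The triple bond C3-C8 remains as a double bond in the product `CO[C@:7]12[CH:9]=[CH:5][C@H:2]([CH:3]=[C:8]1C(F)(F)F)C(=O)O2`, and the ring oxygen and carbonyl carbon end up as a bridge between C2 and C7.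

The step drawn here, read from left to right, is a Diels-Alder reaction of a 2-pyrone with an alkyne.

How high is the pass between these two ends? From which minimum is its height counted? How does the figure respond to a change of level on the same geometries?

A number needs a convention: barriers are counted from the separated molecules; unless something else is named they are given in electronic energy, in the gas phase, at ωB97M-V/def2-TZVP//B3LYP-D3(BJ)/def2-SVP. For this step, the calculation gives a barrier in electronic energy above the separated molecules at ωB97M-V/def2-TZVP//B3LYP-D3(BJ)/def2-SVP in the gas phase that comes to 19.3 kcal/mol.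

The two partners can also meet in a complex, and that minimum offers a starting point of its own. The same saddle point then carries a barrier in electronic energy above the complex of the two partners at ωB97M-V/def2-TZVP//B3LYP-D3(BJ)/def2-SVP in the gas phase that comes to 25.1 kcal/mol. How far apart do the two starting points lie on the level of the optimised geometries? Counted from the complex of the two partners the barrier in electronic energy at B3LYP-D3(BJ)/def2-SVP in the gas phase is 8.1 kcal/mol higher than counted from the separated molecules. Keep basis-set superposition in mind: with a double-zeta basis, partners that sit close use each other's basis functions, so the complex and the saddle point both come out a few kcal/mol too low relative to the separated molecules.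

Now the structures stay fixed, and only the method used for the energy changes. The barrier in electronic energy above the separated molecules in the gas phase, always with the saddle point and the minima on both sides as optimised at B3LYP-D3(BJ)/def2-SVP, comes to 14.8 kcal/mol at B3LYP-D3(BJ)/def2-SVP, 23.6 kcal/mol at B3LYP/6-31G(d), 19.4 kcal/mol at B3LYP-D3(BJ)/def2-TZVP, 17.9 kcal/mol at ωB97X-D/def2-SVP and 19.3 kcal/mol at ωB97M-V/def2-TZVP.

How far do these levels move the barrier from the value of the geometry's own level? Set against B3LYP-D3(BJ)/def2-SVP, B3LYP/6-31G(d)//B3LYP-D3(BJ)/def2-SVP raises the barrier, counted from the separated molecules, by 8.8 kcal/mol, both in electronic energy in the gas phase. Next, set against B3LYP-D3(BJ)/def2-SVP, B3LYP-D3(BJ)/def2-TZVP//B3LYP-D3(BJ)/def2-SVP raises the barrier, counted from the separated molecules, by 4.6 kcal/mol, both in electronic energy in the gas phase. Likewise, set against B3LYP-D3(BJ)/def2-SVP, ωB97X-D/def2-SVP//B3LYP-D3(BJ)/def2-SVP raises the barrier, counted from the separated molecules, by 3.1 kcal/mol, both in electronic energy in the gas phase.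

Where does the step lead? The path has a -28.2 kcal/mol reaction energy in electronic energy between the minima at the two ends of the path at B3LYP-D3(BJ)/def2-SVP in the gas phase. The step shows a -33.1 kcal/mol reaction energy in electronic energy between the minima at the two ends of the path at ωB97M-V/def2-TZVP//B3LYP-D3(BJ)/def2-SVP in the gas phase.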